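Bonds to make and break in `[H]/[C-:7]=C(\O)[N+:3](=C)[CH:5]=C>>C=[CH:5]/[CH:7]=C(/O)[N:3]=C`: C7-C5 forms, C5-N3 breaks. The class of this step gathers steps that start from one molecule, drawn from a public data set and recomputed alike, in each of which, as here, a carbon-carbon bond forms and a carbon-nitrogen bond breaks. The sorting looks at the changing bonds and at which of them share an atom, at nothing beyond in the molecule; the members hold up to 10 non-hydrogen atoms.

The reactant is an open chain of seven non-hydrogen atoms, neutral overall, with two formal charges drawn on it. C7 carries the negative charge: a vinylic carbon bearing one hydrogen, double-bonded to an unlabelled carbon. That unlabelled carbon carries a hydroxyl group and the bond to N3, and the drawing sets the hydroxyl cis to the hydrogen on C7. N3 carries the positive charge and has three neighbours: that same carbon, a methylene end held by a double bond, and C5. C5 is the inner carbon of a vinyl group, bearing one hydrogen and double-bonded to a terminal methylene. C7 and C5 stand three bonds apart, through the hydroxyl-bearing carbon and N3. The vinyl group changes partners: it leaves N3 and lands on C7, attached through C5 both times. What is new in the product `C=[CH:5]/[CH:7]=C(/O)[N:3]=C` is the C7-C5 bond: C7 now bears the vinyl group, cis to N3 across its double bond, beside its one hydrogen, and N3 has two neighbours and no formal charge.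

On geometries from B3LYP-D3(BJ)/def2-SVP throughout: electronic energies in the gas phase, with barriers from the minimum at the reactant end of the path. Between B3LYP-D3(BJ)/def2-SVP and ωB97M-V/def2-TZVP this step's barrier moves by -0.2 kcal/mol: from 17.3 kcal/mol to 17.1 kcal/mol. Over 155 steps of the class, computed alike, that change has a median of +0.3 kcal/mol; its middle eight tenths run from -5.1 kcal/mol to +6.3 kcal/mol: this step lies inside that span. A small median move, +0.3 kcal/mol: the allowance is what to mind; for a next step computed alike expect the barrier at ωB97M-V/def2-TZVP within 6.0 kcal/mol of its barrier at B3LYP-D3(BJ)/def2-SVP plus the class's median: of the steps counted, eight of ten or more bear that out. This step's own barriers, 17.3 kcal/mol at B3LYP-D3(BJ)/def2-SVP and 17.1 kcal/mol at ωB97M-V/def2-TZVP, differ by 0.2 kcal/mol; the sum with the median, 17.6 kcal/mol, is 0.5 kcal/mol off, within the allowance; here the barrier at B3LYP-D3(BJ)/def2-SVP taken as it is lies nearer than the sum. This step belongs to the 155 steps counted.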